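Between the two sides of `C[SiH:9](C)[CH2:7]/[CH:4]=[CH:5]/C(=O)C(F)(F)F>>C[SiH:9](C)[C@H:5](C(=O)C(F)(F)F)[CH:4]=[CH2:7]`, the bond Si9-C5 has to be made and the bond Si9-C7 has to be broken. The step drawn here, read from left to right, is a 1,3-silyl shift of an allylsilane.

What is the molecule on the left? It is an open-chain ketone. Si9 carries two methyl groups and one hydrogen, and it is bound to the methylene carbon C7. C7 is bound to C4, and C4 is joined to C5 by a double bond, with C7 and the carbonyl carbon drawn trans across it. C5 carries one hydrogen and the carbonyl carbon, and the carbonyl carbon bears a trifluoromethyl group.

What is the molecule on the right? It is again an open-chain ketone with a trifluoromethyl group. C5 now has four different partners: Si9, C4, the carbonyl carbon and one hydrogen. The drawing gives this carbon a defined configuration. C4 and C7 make up a vinyl group, with C7 as its methylene end.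

What becomes of the carbon chain? Silicon passes from C7 to C5. C7-C4 rises to a double bond, and C4-C5 drops to a single bond.

Electronic energies in the gas phase are used throughout; only the level of the energy changes: the geometries are those of B3LYP-D3(BJ)/def2-SVP; reaction energies are differences between the reactant and the product, each at its lowest located minimum. For this step the calculation gives a reaction energy of 5.9 kcal/mol at B3LYP/def2-SVP and of 3.7 kcal/mol at B3LYP-D3(BJ)/def2-SVP: a shift of -2.2 kcal/mol. Among the 227 steps counted for this class, the shift has a median of -2.0 kcal/mol, eight of ten from -2.8 kcal/mol to -0.7 kcal/mol; this step is among those counted and lies inside that span. For a further step of this class, the estimate of the reaction energy at B3LYP-D3(BJ)/def2-SVP is the value at B3LYP/def2-SVP less 2.0 kcal/mol, allowing 1.3 kcal/mol (how far the span above reaches from its median); what the margin covers is the shift's spread among the counted steps, not the error of either level. For this step the rule yields 5.9 kcal/mol less 2.0 kcal/mol, that is 3.9 kcal/mol; at B3LYP-D3(BJ)/def2-SVP the calculation gives 3.7 kcal/mol; the difference, 0.2 kcal/mol, is inside the margin.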